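The forecaster could see the structures, the level, the medium and the bonds that change. It could see no number of the calculation. I start where it started, with the drawing: `CC[C:4]1=[CH:6][CH2:1][N:8]1C(C)=O>>CC/[C:4]([CH:6]=[CH2:1])=[N:8]\C(C)=O`.

As drawn, from left to right, this step is a ring opening of N-acyl-2-azetines to N-acyl-1-azadienes.

I read the left side. The ring has four atoms: N8, C4, C6 and C1. C4 carries the ethyl group. N8 carries the acetyl group. C4 and C6 share the double bond of the ring. C1 is a methylene joined to N8. Now the right side. The ring is gone. N8-C1 breaks. C4-C6 drops to a single bond. N8-C4 rises to a double bond. C6-C1 rises to a double bond. The chain runs from the terminal C1 through C6 and C4 to N8, and the acetyl group stays on N8.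

Now I follow the forecaster. The forecaster thought the acetyl group would pull on the nitrogen lone pair. That should weaken the push of the lone pair into the breaking bond. The forecaster argued that a carbon-nitrogen bond should be weaker and more polarised than a carbon-carbon bond. It concluded that this ring should open more easily than the all-carbon four-membered ring. It expected a barrier under that of the all-carbon ring. The forecaster pictured the transition state in the middle of the path. It reasoned that the breaking bond would have to stretch before the new double bonds could form. It also guessed a length for N8-C1 at the transition state.

I turn to the calculation and take the energy. The level is ωB97M-V/def2-TZVP//B3LYP-D3(BJ)/def2-SVP in the gas phase and the energies are given in electronic energy, unless something else is named; a barrier is counted from the reactant at its lowest located minimum. The calculation gives a 37.5 kcal/mol barrier in electronic energy above the reactant at its lowest located minimum at ωB97M-V/def2-TZVP//B3LYP-D3(BJ)/def2-SVP in the gas phase. The blind forecast of 27.0 kcal/mol for the barrier in electronic energy above the reactant at its lowest located minimum at ωB97M-V/def2-TZVP//B3LYP-D3(BJ)/def2-SVP in the gas phase lies 10.5 kcal/mol under the calculated value.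

What lies at the far end? Here I write down a reaction energy in electronic energy between the separate, relaxed molecules of the two sides at ωB97M-V/def2-TZVP//B3LYP-D3(BJ)/def2-SVP in the gas phase that comes to -7.8 kcal/mol. The path has a single stage.

Now the breaking bond. The optimised structures have N8-C1 measuring 1.48 Å at the reactant end of the path and N8-C1 measuring 2.06 Å at the transition state. The forecast of 2.05 Å for N8-C1 is 0.01 Å shorter than the calculated value and counts as a hit.

Before anything on bonding, one convention: bond orders are Wiberg bond orders in the IAO basis and charges are IAO charges, at B3LYP-D3(BJ)/def2-SVP. I look at the two atoms of the breaking bond. The nitrogen has a charge of -0.17 e on N8 at the reactant end of the path and a charge of -0.29 e on N8 at the transition state. The carbon has a charge of -0.13 e on C1 at the reactant end of the path and a charge of -0.11 e on C1 at the transition state.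

How far has each bond come? At the saddle point I find an N8-C1 bond order of 0.55. N8-C1 stands at 48% of its change in bond order. For the bonds drawn double on the right, the same structure shows an N8-C4 bond order of 1.34 and a C6-C1 bond order of 1.34. The double bond of the ring stands at a C4-C6 bond order of 1.47.

As for the look of the saddle point, the blind forecast that the transition state would be central holds: this is a central transition state.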